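`COC(OC)[C@@:6]1(C)[CH2:4][O:3][C:9]1=O`

A methyl group and a dimethoxymethyl group sit on C6 of the four-membered ring in `COC(OC)[C@@:6]1(C)[CH2:4][O:3][C:9]1=O>>COC(OC)[C:6](C)=[C:9]=O.[CH2:4]=[O:3]`. The step drawn here, read from left to right, is a [2+2] cycloreversion of a beta-lactone to a ketene and a carbonyl compound. In the beta-lactone `COC(OC)[C@@:6]1(C)[CH2:4][O:3][C:9]1=O`, C6 is drawn with a defined configuration and is bonded to C4 and C9 within the ring. C4 is a methylene carbon linking C6 to the ring oxygen O3, and O3 is bonded to C9, which also carries a doubly bonded exocyclic oxygen. The carbon of the dimethoxymethyl group bears two methoxy groups and is bonded directly to C6. Two bonds break, C6-C4 and O3-C9, and these two bonds share no atom. C6-C9 rises to a double bond, which gives the ketene `COC(OC)[C:6](C)=[C:9]=O`, in which C9 has double bonds to C6 and to its oxygen. C4-O3 rises to a double bond, which gives formaldehyde, `C=O`. In the ketene, C6 has three neighbours and no drawn configuration. One level serves throughout, B3LYP-D3(BJ)/def2-SVP, and the energies are electronic; a solvent model enters by single points alone, on the geometries optimised in the gas phase; barriers are heights above the reactant at its lowest located minimum. This step's barrier is 60.2 kcal/mol in a conductor-like polarizable continuum model of acetonitrile and 61.0 kcal/mol in the SMD (solvation model based on density) continuum model of acetonitrile; the shift with the change of model is +0.8 kcal/mol. Across the 167 steps counted in this class, the barrier shifts by a median of +0.5 kcal/mol, in eight of ten steps by +0.3 kcal/mol to +0.8 kcal/mol; this step belongs to those counted and lies at the upper edge of that span. For a further step that belongs to this class, its barrier in the conductor-like model of acetonitrile plus 0.5 kcal/mol stands for the one in the SMD model of acetonitrile; the margin on that is 0.3 kcal/mol, the farthest that the span runs from its median; the margin speaks of the shift alone and leaves open whether either model is right; at 0.3 kcal/mol the margin is over half of the median's 0.5 kcal/mol: the rule says which way the barrier shifts rather than how far. Taking this step as the case, 60.2 kcal/mol plus 0.5 kcal/mol is 60.7 kcal/mol; the calculation in the SMD model of acetonitrile gives 61.0 kcal/mol; the gap, 0.3 kcal/mol, lies inside the margin; had nothing been added, 0.8 kcal/mol would lie between the two.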